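In `Cc1oc(N)[n:9][cH:4]1>>Cc1[o+]c(N)[nH:9][c-:4]1`, N9-H4 has to be made and C4-H4 has to be broken: what is this step, atom by atom, and what barrier does it have?

In this step a hydrogen-nitrogen bond forms and a carbon-hydrogen bond breaks; the steps of its class, steps that start from one molecule, taken from two public data sets and computed anew, all share this pattern of bonds between the same elements. Membership goes by the changing bonds and by which of them share an atom, not by what else the molecule bears; the largest member has 9 non-hydrogen atoms.

Let us read the reactant, `Cc1oc(N)[n:9][cH:4]1`, round its ring. It is a five-membered ring of three carbons, one oxygen and one nitrogen. The ring oxygen stands between two of the carbons: one bears a methyl group, the other an amino group. The carbon with the amino group is bonded to N9, the ring nitrogen. N9 is bonded to C4, and C4 is bonded to the carbon with the methyl group. C4 bears H4, the one hydrogen on the ring, and N9 bears no hydrogen in the reactant. Both atoms are uncharged as drawn. The two reacting atoms are direct neighbours in the ring, and H4 is the atom that they exchange: C4-H4 breaks and N9-H4 forms in the same step. The methyl group stands on the ring neighbour of C4, and the amino group stands on the ring neighbour of N9. In the product, `Cc1[o+]c(N)[nH:9][c-:4]1`, N9 bears the former H4 and the formal charges are new: C4, now bare of hydrogen, carries a negative charge, and the ring oxygen carries a positive one.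

B3LYP-D3(BJ)/def2-SVP for energies, geometries and harmonic frequencies alike, an ideal gas at 298.15 K and 1 atm; in this class one molecule passes through the saddle point, and barriers count from the minimum at the reactant end of the path. The Gibbs free energy of activation is the electronic barrier plus the changes in zero-point energy and thermal enthalpy, plus the entropy term, which is minus the temperature times the change in entropy. For this step the calculation gives 88.7 kcal/mol in electronic energy and 83.9 kcal/mol in free energy: its correction is -4.8 kcal/mol. Taken alone the entropy term amounts to -0.4 kcal/mol; with one molecule, translation is kept and rotation nearly so, and what changes is vibration. In the 197 steps counted for this class the median correction is -3.7 kcal/mol, four in five from -4.4 kcal/mol to -3.0 kcal/mol; this step's correction lies under that range. On a further step of the class take 3.7 kcal/mol off the electronic barrier and keep a margin of 0.7 kcal/mol: that held in at least four of five counted steps. The rule's answer for this step is 85.0 kcal/mol, the calculated barrier 83.9 kcal/mol; they part by 1.1 kcal/mol: outside the margin.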